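The forecaster thought first of the lactone bridge in the reactant. The step as drawn is `COB(OC)[C@@H]1[C@@H](C)[C@H:1]2[C:4](=O)[O:9][C@@H:8]1[CH:6]=[CH:7]2>>O=[C:4]=[O:9].COB(OC)[C@@H]1[C@@H](C)[CH:1]=[CH:7][CH:6]=[CH:8]1`. The step drawn here, read from left to right, is a retro-Diels-Alder loss of carbon dioxide from the bicyclic adduct of a 2-pyrone and an alkene. In the reactant, C1 carries the carbonyl carbon C4, C8 carries the ring oxygen O9, and C4 and O9 are bonded to each other. That is one bridge between C1 and C8. A second bridge is the alkene unit, with C1 bonded to C7 and C8 bonded to C6. The third bridge is made of two saturated carbons: the boronate ester group sits on the carbon next to C8, and the methyl group sits on the carbon next to C1. Three bridges of two atoms each link C1 and C8. Two bonds break, C1-C4 and C8-O9, and C4 leaves with O9 and the carbonyl oxygen as carbon dioxide. C1-C7 and C6-C8 each rise to a double bond, as does O9-C4, and C7-C6 drops to a single bond. The ring left behind is a cyclohexadiene.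

The forecaster judged the boronate ester group and the methyl group to be spectators. It reasoned that neither group would be conjugated with the forming diene or able to stabilise charge at the breaking bonds. The forecaster reasoned that an extrusion of this kind would need heating yet proceed cleanly, and it judged its barrier from that thought. The forecaster thought that the two breaking bonds would stretch out of step. It argued that the carbon-oxygen bond would be shorter and more polar, and that a developing lone pair on oxygen would assist its cleavage. It expected C8-O9 to be less elongated in absolute terms than C1-C4. The forecaster reasoned that the carbon-carbon bond would lose less stabilisation as it lengthened, so it should stretch further. The forecaster assumed that the step would be favoured by entropy more than by enthalpy, and it concluded that the transition state should be central.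

What does the saddle point look like? The calculation locates a transition state with a single imaginary frequency of 469i cm-1, and the path runs in one stage. How far do the two breaking bonds stretch on the way there? For the carbon-carbon bond the calculation has C1-C4 measuring 1.53 Å at the reactant end of the path and C1-C4 measuring 1.76 Å at the transition state. The forecast of 2.25 Å for C1-C4 was 0.49 Å too long. The carbon-oxygen bond shows C8-O9 measuring 1.45 Å at the reactant end of the path and C8-O9 measuring 2.23 Å at the transition state. The forecast of 2.05 Å for C8-O9 was 0.18 Å too short. C1-C4 makes up 59% of the stretching of the two breaking bonds in the imaginary mode, and C8-O9 makes up 41% of the stretching of the two breaking bonds in the imaginary mode.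

Charges are IAO charges and bond orders are Wiberg bond orders in the IAO basis, at B3LYP-D3(BJ)/def2-SVP. How far have the bonds come at the saddle point? The two breaking bonds stand at C1-C4 with a bond order of 0.62 at the transition state and C8-O9 with a bond order of 0.25. The ring carbons show C1-C7 with a bond order of 1.25, C6-C8 with a bond order of 1.41 and C7-C6 with a bond order of 1.46. The departing unit shows O9-C4 with a bond order of 1.51. The carbonyl carbon C4 carries 0.51 e on C4 at the reactant end of the path and 0.52 e on C4 at the transition state. The ring carbon C8 carries 0.09 e on C8 at the reactant end of the path and 0.07 e on C8 at the transition state. On progress, C1-C4 has made 34% of its change in bond order, and C8-O9 has made 73% of its change in bond order. C8-O9 is further along than C1-C4 at the transition state, and along the path C8-O9 changes before C1-C4. The two breaking bonds have made 54% of their change in bond order on average at the transition state. The blind forecast that the transition state would be central holds: the transition state is central.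

How high is the climb, and where does the step end? Unless something else is named, an energy here is a free energy (harmonic, 1 atm) at ωB97M-V/def2-TZVP on geometries from B3LYP-D3(BJ)/def2-SVP in the gas phase, and a barrier is counted from the minimum at the reactant end of the path. For the step as a whole the calculation has a reaction energy of -10.7 kcal/mol in free energy (harmonic, 1 atm) between the minima at the two ends of the path at ωB97M-V/def2-TZVP//B3LYP-D3(BJ)/def2-SVP in the gas phase. The climb itself comes out as a barrier in free energy (harmonic, 1 atm) above the minimum at the reactant end of the path at ωB97M-V/def2-TZVP//B3LYP-D3(BJ)/def2-SVP in the gas phase that comes to 34.2 kcal/mol. The blind forecast of 32.0 kcal/mol for the barrier in free energy (harmonic, 1 atm) above the minimum at the reactant end of the path at ωB97M-V/def2-TZVP//B3LYP-D3(BJ)/def2-SVP in the gas phase was 2.2 kcal/mol too low.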